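`CC(=O)O[C:9](=[CH2:5])[N-:8][N+:6]#[C:7]c1ccccc1`

An acetoxy group sits on C9, which also carries the methylene end C5 through a double bond, and a phenyl group sits on C7, at the other end of the chain of reacting atoms. The reaction as drawn is `CC(=O)O[C:9](=[CH2:5])[N-:8][N+:6]#[C:7]c1ccccc1>>CC(=O)O[C:9]1=[N:8][N:6]=[C:7](c2ccccc2)[CH2:5]1`. As drawn, from left to right, this step is a 1,5-electrocyclisation of an N-vinyl nitrile imine.

The reactant is an open chain of five reacting atoms, running C5, C9, N8, N6, C7. One end, C5, is a carbon with two hydrogens and a double bond to C9. The other end, C7, is a carbon with the phenyl group and a triple bond to N6. Between them stand the two nitrogens, joined by a single bond: N8 carries the formal negative charge and is bonded to C9, and N6 carries the formal positive charge. The nitrile imine part of the molecule is C7, N6 and N8, and the vinyl part is C9 and C5, attached to N8 through C9. The acetoxy group is held on C9 by its single-bonded oxygen, and its carbonyl and methyl group stand outside the bonds that change. The phenyl ring is the only ring in the reactant.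

One bond forms, between the two ends of the chain: C7-C5 is the new bond. No bond breaks as drawn. Three bonds change order in the same step: N8-C9 rises to a double bond, C9-C5 drops to a single bond, and C7-N6 drops to a double bond. No hydrogen changes place, and reactant and product are isomers.

What is new in the product is a five-membered ring holding both nitrogens, with the formal charges gone: C5 is now a ring methylene between C7 and C9, C7 keeps the phenyl group, and C9 keeps the acetoxy group.

In this class one molecule passes through the saddle point; level, geometries and harmonic frequencies: B3LYP-D3(BJ)/def2-SVP; an ideal gas, 298.15 K, 1 atm; barriers count from the reactant at its lowest located minimum. The Gibbs free energy of activation is the electronic barrier plus the changes in zero-point energy and thermal enthalpy, plus the entropy term, which is minus the temperature times the change in entropy. A correction of -0.5 kcal/mol leads from 19.3 kcal/mol in electronic energy to 18.8 kcal/mol in free energy. 99 reactions of the class are counted: their median correction is +0.7 kcal/mol, and four of five run from -0.1 kcal/mol to +1.2 kcal/mol; here it lies under that range. A margin of 0.8 kcal/mol around the electronic barrier plus 0.7 kcal/mol took in at least four in five of these reactions: keep it for a further reaction. This reaction's own sum, 20.0 kcal/mol, misses the computed 18.8 kcal/mol by 1.2 kcal/mol: outside the margin.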